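Notes to self on this step. The forecaster could see the structures, the bonds that change, the level, the medium and the question asked, and it could see no number from the calculation.

The reaction as drawn: `C[N:10]=[C:2]=[N:6]C.COc1cccc([C:5](=[O:4])[OH:8])c1>>COc1cccc([C:5]([O:4]/[C:2]([NH:10]C)=[N:6]\C)=[O:8])c1`. The step drawn here, read from left to right, is an addition of a carboxylic acid to a carbodiimide over a ring of six, giving the O-acylisourea. Partner A is `C[N:10]=[C:2]=[N:6]C`, which bears C2, N6 and N10, and partner B is `COc1cccc([C:5](=[O:4])[OH:8])c1`, which bears H8, O4, C5 and O8.

Reading the drawing first. Partner A has a central carbon, C2, double-bonded to N6 and to N10, and each nitrogen carries a methyl group. Partner B has its acid group at C5, with O4 as the carbonyl oxygen and O8 bearing H8, and a methoxy group sits meta to that acid group on the ring. N10-H8 and C2-O4 form, and O8-H8 breaks. N10-C2 drops to a single bond, O4-C5 drops to a single bond, and C5-O8 rises to a double bond.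

Now the forecaster's line of thought. The forecaster pictured a closed cycle through both acid oxygens with a near-linear hydrogen transfer. C2 should be strongly electrophilic because it carries two nitrogens, and the acid should be a good proton donor. The forecaster reasoned that the push of the proton onto N10 and the pull of O4 onto C2 would cooperate. The methyl groups should make N10 somewhat more basic. The methoxy group should shift the barrier only a little. The forecaster inferred a barrier from these effects, counted from the separated molecules.

For the transition state it expected a proton transfer that was underway but incomplete. H8 should still stand closer to O8 than to N10, with O8-H8 stretched and N10-H8 well above a normal bond. C2-O4 should be partly made, and the forecaster concluded that the transition state would lie in the middle of the path.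

How high is the climb? What follows is electronic energy at ωB97M-V/def2-TZVP on geometries from B3LYP-D3(BJ)/def2-SVP in the gas phase wherever nothing else is named, with each barrier counted from the separated molecules. The calculation gives a 6.4 kcal/mol barrier in electronic energy above the separated molecules at ωB97M-V/def2-TZVP//B3LYP-D3(BJ)/def2-SVP in the gas phase. The blind forecast of 16.0 kcal/mol for the barrier in electronic energy above the separated molecules at ωB97M-V/def2-TZVP//B3LYP-D3(BJ)/def2-SVP in the gas phase came out 9.6 kcal/mol too high. For the whole step there is a -19.0 kcal/mol reaction energy in electronic energy between the separate, relaxed molecules of the two sides at ωB97M-V/def2-TZVP//B3LYP-D3(BJ)/def2-SVP in the gas phase.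

On to the saddle point, which has a single imaginary frequency of 435i cm-1. The path runs in one stage. O8-H8 makes up 54% of the stretching of the three forming and breaking bonds in the imaginary mode, N10-H8 makes up 29% of the stretching of the three forming and breaking bonds in the imaginary mode and C2-O4 makes up 16% of the stretching of the three forming and breaking bonds in the imaginary mode.

Where is the proton at that point? The computed path has N10-H8 at 1.02 Å at the product end of the path, and the saddle point has N10-H8 at 1.16 Å at the transition state. The forecast of 1.40 Å for N10-H8 came out 0.24 Å too long. On the oxygen side, the path starts with O8-H8 at 1.00 Å at the reactant end of the path and the saddle point has O8-H8 at 1.36 Å at the transition state. The forecast of 1.12 Å for O8-H8 came out 0.24 Å too short.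

The remaining new bond comes with C2-O4 at 2.10 Å, and the computed path has C2-O4 at 1.41 Å at the product end of the path.

Next, the electrons. The charges are IAO charges and the bond orders are of Wiberg's kind, in the IAO basis, at B3LYP-D3(BJ)/def2-SVP. The saddle point has N10-H8 with a bond order of 0.57 at the transition state, O8-H8 with a bond order of 0.30 and C2-O4 with a bond order of 0.23. The heavy-atom bonds of the two partners come with C5-O8 with a bond order of 1.42, O4-C5 with a bond order of 1.44 and N10-C2 with a bond order of 1.50. Where does the charge go? Partner A has given up 0.23 e of charge at the transition state, and partner B has taken up 0.23 e of charge at the transition state.

How far has each bond come? N10-H8 has covered 61% of the way to its product bond order at the transition state, and O8-H8 has covered 62% of the way to its product bond order. C2-O4 has covered 24% of the way to its product bond order. Along the path O8-H8 and N10-H8 change together, and along the path O8-H8 changes before C2-O4. The step has a synchronicity of 0.75 at the transition state. The three forming and breaking bonds have made 49% of their change in bond order on average at the transition state. The blind forecast that the transition state would be central holds: the saddle point is central.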